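Two bonds have to be made in `F[C:2]([CH:5]=[CH2:1])=[CH2:3].c1cc(C[CH:4]=[O:7])ccn1>>F[C:2]1=[CH:5][CH2:1][C@@H:4](Cc2ccncc2)[O:7][CH2:3]1`: C1-C4 and C3-O7. Alongside them, C4-O7, C1-C5 and C2-C3 each drop to a single bond, and C5-C2 rises to a double bond.

What do the structures say about the atoms involved? On the left, C1, C5, C2 and C3 form a chain of four carbons with fluorine on C2. The other partner brings the aldehyde carbon C4 and its oxygen O7, and a methylene links C4 to a pyridine ring. In the drawn product, C1, C4, O7, C3, C2 and C5 make up a ring of six atoms, with the fluorine still on C2 and the pyridine ring still outside the new ring.

As drawn, from left to right, this step is a hetero-Diels-Alder reaction of a diene with a heterodienophile.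

Where does the saddle point come from? The saddle point and the minima on both sides were optimised at B3LYP-D3(BJ)/def2-SVP, and every other level here is a single point on those structures. At the saddle point the reacting atoms form a ring of six atoms, and the shape is endo.

How high is the barrier, and how far does that number differ from level to level? For the energies that come next, the level is B3LYP-D3(BJ)/def2-SVP in the gas phase, the energies are given in electronic energy and a barrier is counted from the separated molecules, unless something else is named.

What does going from this geometry's own level to M06-2X/6-31G(d) do? In electronic energy in the gas phase, the change from B3LYP-D3(BJ)/def2-SVP to M06-2X/6-31G(d)//B3LYP-D3(BJ)/def2-SVP raises the barrier, counted from the separated molecules, by 2.0 kcal/mol.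

And what does going to PBE0-D3(BJ)/def2-SVP do? In electronic energy in the gas phase, the change from B3LYP-D3(BJ)/def2-SVP to PBE0-D3(BJ)/def2-SVP//B3LYP-D3(BJ)/def2-SVP lowers the barrier, counted from the separated molecules, by 2.2 kcal/mol.

With both shifts settled, what are the barriers themselves? One set of structures, the saddle point and the minima on both sides as optimised at B3LYP-D3(BJ)/def2-SVP, gives a barrier in electronic energy above the separated molecules in the gas phase of 21.6 kcal/mol at B3LYP-D3(BJ)/def2-SVP, 23.6 kcal/mol at M06-2X/6-31G(d) and 19.4 kcal/mol at PBE0-D3(BJ)/def2-SVP.

What remains is the energy of the whole step, from the separate reactants to the product. The geometry's own level assigns the step a -26.8 kcal/mol reaction energy at B3LYP-D3(BJ)/def2-SVP in the gas phase, in electronic energy, between the separate, relaxed molecules of the two sides. The single point named next in the same order assigns it a -33.5 kcal/mol reaction energy at M06-2X/6-31G(d)//B3LYP-D3(BJ)/def2-SVP in the gas phase, in electronic energy, between the separate, relaxed molecules of the two sides. The remaining single point assigns it a -35.5 kcal/mol reaction energy at PBE0-D3(BJ)/def2-SVP//B3LYP-D3(BJ)/def2-SVP in the gas phase, in electronic energy, between the separate, relaxed molecules of the two sides.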